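`C1CC1[N+:4](=[CH2:6])[O-:3].COC(=O)CC[C:8]#[CH:5]`

The ring in which the bonds change holds five reacting atoms: O3, N4, C6, C5 and C8. Trust the drawing for what it shows and for nothing beyond that, and read it with care. The step as drawn is `C1CC1[N+:4](=[CH2:6])[O-:3].COC(=O)CC[C:8]#[CH:5]>>COC(=O)CC[C:8]1=[CH:5][CH2:6][N:4](C2CC2)[O:3]1`. The step drawn here, read from left to right, is a 1,3-dipolar cycloaddition of a nitrone to an alkyne.

Start with the first partner, `C1CC1[N+:4](=[CH2:6])[O-:3]`. N4 carries the cyclopropyl group, is joined to C6 by a double bond and to O3 by a single bond, and bears the formal positive charge; O3 bears the formal negative charge. C6 is a methylene end. The other partner, `COC(=O)CC[C:8]#[CH:5]`, has its triple bond between C5 and C8. C5 is the terminal carbon and carries one hydrogen. C8 carries a chain of two methylene groups that ends in the methyl ester group.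

Now the right-hand side, `COC(=O)CC[C:8]1=[CH:5][CH2:6][N:4](C2CC2)[O:3]1`. C6-C5 and O3-C8 are the two new bonds, and they close the ring. C6-N4 drops to a single bond. C5 and C8 are drawn with a double bond between them, and the ester chain is still on C8. O3 remains joined to N4, and the cyclopropyl group remains on N4. The formal charges of the first partner are gone from the drawing.

The drawing stops there, and the calculation has to take over. Energies are given in electronic energy at B3LYP-D3(BJ)/def2-SVP in the gas phase and a barrier is counted from the complex of the two partners, unless something else is named. The bond orders are of Wiberg's kind, in the IAO basis and the charges are IAO charges.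

Where do C6 and C5 stand, and O3 and C8, at the first point worth checking? 2% into the stretch of the path in which the bonds change, the electronic energy at B3LYP-D3(BJ)/def2-SVP in the gas phase stands at 7.5 kcal/mol above the complex of the two partners; C6-C5 is 2.58 Å long (bond order 0.07), O3-C8 is 2.54 Å long (0.06).

Where on the path does the transition state lie? The transition state lies at 38% of the stretch of the path in which the bonds change. How high is that saddle point? The calculation finds a 16.9 kcal/mol barrier at B3LYP-D3(BJ)/def2-SVP in the gas phase, in electronic energy, above the complex of the two partners. Beside it stands a 19.7 kcal/mol barrier at ωB97M-V/def2-TZVP//B3LYP-D3(BJ)/def2-SVP in the gas phase, in electronic energy, above the complex of the two partners. And is this transition state early or late? At the transition state the two forming bonds stand, on average, at 33% of their change in bond order; under 40% counts as early and over 60% as late, so it is early; the per cent of the stretch measures something else, the place on the way.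

Take C6-C5 and O3-C8 as a pair and ask the plain question: do they change together, or one after the other? Along the path C6-C5 changes before O3-C8. At what point of the stretch does each of the two reach the midpoint of its change? C6-C5 has made half of its change by 44% of the stretch of the path in which the bonds change, and O3-C8 has made half of its change by 60% of that stretch.

Past the transition state, what are the lengths and bond orders of C6-C5 and O3-C8? 74% into the stretch of the path in which the bonds change, the electronic energy at B3LYP-D3(BJ)/def2-SVP in the gas phase stands at 5.4 kcal/mol below the complex of the two partners; C6-C5 is 1.62 Å long (bond order 0.90), O3-C8 is 1.83 Å long (0.69). The point at 74% of that stretch is not the path's end: its energy stands 32.7 kcal/mol above the minimum at the product end of the path. The computed step has a reaction energy of -38.1 kcal/mol at B3LYP-D3(BJ)/def2-SVP in the gas phase, in electronic energy, between the minima at the two ends of the path.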